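`CCC[C:3]#[N+:8][S-:2].c1cc([C:7]#[CH:9])co1`

Read the left partner from the reacting end. A propyl chain sits on C3, C3 is triple-bonded to N8, and N8 carries S2, with the formal plus on N8 and the formal minus on S2. On the right partner a furan ring sits on C7, bonded through one of its ring carbons, and C7 is triple-bonded to C9, the terminal carbon with its single hydrogen. As drawn: `CCC[C:3]#[N+:8][S-:2].c1cc([C:7]#[CH:9])co1>>CCC[c:3]1[n:8][s:2][c:7](-c2ccoc2)[cH:9]1`.

The step drawn here, read from left to right, is a 1,3-dipolar cycloaddition of a nitrile sulfide to an alkyne.

The two new bonds are C3-C9 and S2-C7. C3-N8 and C9-C7 are triple bonds on the left and ring bonds on the right, where C3, N8, S2, C7 and C9 sit in one ring. C9 keeps its hydrogen, and the propyl chain and the furan ring stay on C3 and C7.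

What do the structures alone promise? The forecaster reasoned that the nitrogen-sulfur link is weak and that the dipole is fragile. It thought the furan ring should stabilise the developing bond to sulfur. The forecaster expected a barrier somewhat below that of an unactivated alkyne. The forecaster reasoned that two pi bonds from the two triple bonds become two sigma bonds and a heterocyclic ring. It expected a dipole high in energy at the start to push the step strongly downhill.

Now the numbers. The level is ωB97M-V/def2-TZVP//B3LYP-D3(BJ)/def2-SVP in the gas phase and the energies are given in electronic energy, unless something else is named; a barrier is counted from the separated molecules. The calculation gives a 12.0 kcal/mol barrier in electronic energy above the separated molecules at ωB97M-V/def2-TZVP//B3LYP-D3(BJ)/def2-SVP in the gas phase. On that climb, the blind forecast of 13.0 kcal/mol for the barrier in electronic energy above the separated molecules at ωB97M-V/def2-TZVP//B3LYP-D3(BJ)/def2-SVP in the gas phase was 1.0 kcal/mol too high, which counts as a hit.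

Next question: where does the count start? The climb also comes out as an 18.9 kcal/mol barrier in electronic energy above the complex of the two partners at ωB97M-V/def2-TZVP//B3LYP-D3(BJ)/def2-SVP in the gas phase. The two zeros also have a gap of their own. Counted from the complex of the two partners the barrier in electronic energy at B3LYP-D3(BJ)/def2-SVP in the gas phase is 8.3 kcal/mol higher than counted from the separated molecules. Keep basis-set superposition in mind: with a double-zeta basis, partners that sit close use each other's basis functions, so the complex and the saddle point both come out a few kcal/mol too low relative to the separated molecules.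

Now vary the method and keep the structures. On the geometries optimised at B3LYP-D3(BJ)/def2-SVP, the saddle point's and those of the minima on both sides, the barrier in electronic energy above the separated molecules in the gas phase comes to 6.8 kcal/mol at B3LYP-D3(BJ)/def2-SVP, 11.5 kcal/mol at M06-2X/6-31G(d), 13.2 kcal/mol at M06-2X/def2-TZVP, 11.1 kcal/mol at ωB97X-D/def2-SVP and 12.0 kcal/mol at ωB97M-V/def2-TZVP. Each of the other three can be set against the reference. Going from B3LYP-D3(BJ)/def2-SVP to M06-2X/6-31G(d)//B3LYP-D3(BJ)/def2-SVP, in electronic energy in the gas phase, raises the barrier, counted from the separated molecules, by 4.7 kcal/mol. Likewise, going from B3LYP-D3(BJ)/def2-SVP to M06-2X/def2-TZVP//B3LYP-D3(BJ)/def2-SVP, in electronic energy in the gas phase, raises the barrier, counted from the separated molecules, by 6.4 kcal/mol. And going from B3LYP-D3(BJ)/def2-SVP to ωB97X-D/def2-SVP//B3LYP-D3(BJ)/def2-SVP, in electronic energy in the gas phase, raises the barrier, counted from the separated molecules, by 4.3 kcal/mol.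

Last variable, the surrounding medium. Going from the gas phase to a conductor-like polarizable continuum model of acetonitrile at B3LYP-D3(BJ)/def2-SVP, in electronic energy, raises the barrier, counted from the separated molecules, by 2.9 kcal/mol, and going from the gas phase to the SMD (solvation model based on density) continuum model of acetonitrile at B3LYP-D3(BJ)/def2-SVP, in electronic energy, raises the barrier, counted from the separated molecules, by 3.1 kcal/mol. Likewise, going from the gas phase to a conductor-like polarizable continuum model of toluene at B3LYP-D3(BJ)/def2-SVP, in electronic energy, raises the barrier, counted from the separated molecules, by 1.6 kcal/mol, and going from the gas phase to the SMD (solvation model based on density) continuum model of toluene at B3LYP-D3(BJ)/def2-SVP, in electronic energy, raises the barrier, counted from the separated molecules, by 2.5 kcal/mol.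

On to where the step leads. The step shows a -71.7 kcal/mol reaction energy in electronic energy between the minima at the two ends of the path at B3LYP-D3(BJ)/def2-SVP in the gas phase. It also has a -77.5 kcal/mol reaction energy in electronic energy between the minima at the two ends of the path at ωB97M-V/def2-TZVP//B3LYP-D3(BJ)/def2-SVP in the gas phase. The calculation adds a -84.5 kcal/mol reaction energy in electronic energy between the separate, relaxed molecules of the two sides at ωB97M-V/def2-TZVP//B3LYP-D3(BJ)/def2-SVP in the gas phase. The blind forecast of -68.0 kcal/mol for the reaction energy in electronic energy between the separate, relaxed molecules of the two sides at ωB97M-V/def2-TZVP//B3LYP-D3(BJ)/def2-SVP in the gas phase was 16.5 kcal/mol too high.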